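As drawn, two methyl groups sit on one reacting carbon and a cyclobutyl group on the other: `C[C:5]1(C)[C:1](=O)[O:4][C@H:7]1C1CCC1>>C[C:5](C)=[CH:7]C1CCC1.O=[C:1]=[O:4]`. As drawn, from left to right, this step is a loss of carbon dioxide from a beta-lactone ([2+2] cycloreversion to an alkene).

The reactant holds a four-membered lactone ring made of C1, O4, C7 and C5. C1 is the carbonyl carbon: it bears the exocyclic oxygen and is bonded to the ring oxygen O4 and to C5. C5 is a quaternary carbon with no hydrogen, bonded to C1, C7 and the two methyl groups. C7 is the stereocentre of the drawing, and it bears O4, C5, one hydrogen and the cyclobutyl group. That substituent is a second four-membered ring, all carbon, joined to C7 through a single bond. None of its bonds appears among those that change, and neither do the bonds to the methyl groups.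

Two bonds of the lactone ring break, C5-C1 and C7-O4, and these two share no atom. The two remaining ring bonds stay in place: C5-C7 rises to a double bond, and O4-C1 rises to a double bond. The ring is thus cut into two molecules, `C[C:5](C)=[CH:7]C1CCC1` and `O=[C:1]=[O:4]`. In the alkene, the new double bond joins C5, which bears the two methyl groups, to C7, which bears the hydrogen and the cyclobutyl group, and the stereocentre at C7 is gone. In the second product, C1 carries two double bonds to oxygen, one of them to O4.

Geometries from B3LYP-D3(BJ)/def2-SVP; on them electronic energies in the gas phase, barriers from the reactant at its lowest located minimum. Between B3LYP/def2-SVP and B3LYP-D3(BJ)/def2-SVP this step's barrier moves by -0.6 kcal/mol: from 36.1 kcal/mol to 35.5 kcal/mol. Eight of ten of the 166 steps of its class computed alike show a move between -1.3 kcal/mol and -0.5 kcal/mol, with a median of -0.8 kcal/mol: this step lies inside that span. In eight of ten or more of these steps the class's median, added to the barrier at B3LYP/def2-SVP, gave the barrier at B3LYP-D3(BJ)/def2-SVP to within 0.5 kcal/mol: on a next step of the class computed alike allow for that much. On this step itself 36.1 kcal/mol with the median added gives 35.3 kcal/mol, 0.2 kcal/mol from the 35.5 kcal/mol at B3LYP-D3(BJ)/def2-SVP: within that allowance.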